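Notes to self on one step, kept for later. The forecaster had the structures, the bonds that change, the level, the medium and the question. It had no number from the calculation: no energy, no length, no bond order.

Here is the reaction as drawn: `C[C:5](=[O:3])[C:4](c1ccncc1)=[C:8]=[O:10].C[C:2]#[CH:6]>>C[c:5]1[o:3][c:2](C)[cH:6][c:8](=[O:10])[c:4]1-c1ccncc1`. The step drawn here, read from left to right, is a [4+2] cycloaddition of an alpha-oxoketene with an alkyne to a 4H-pyran-4-one. Partner A is `C[C:5](=[O:3])[C:4](=[C:8]=[O:10])c1ccncc1`, which bears O3, C4, C5, C8 and O10, and partner B is `[CH:6]#[C:2]C`, which bears C2 and C6.

Reading the drawing: in partner A, O3 is the carbonyl oxygen on C5, and C5 also bears a methyl group. C5 is bonded to C4, which carries the pyridine ring and is double-bonded to the ketene carbon C8. C8 in turn is double-bonded to O10. In partner B, C2 bears the methyl group and C6 is the terminal alkyne carbon with its hydrogen. Two bonds form, O3-C2 and C8-C6. The product is a ring of six atoms.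

From the drawing alone, the forecaster reasoned that the central ketene carbon C8 was the most electrophilic site of partner A. It reasoned that the terminal carbon C6 was the most nucleophilic end of partner B. The forecaster judged O3 a weak nucleophile. It reasoned that the methyl group on C2 would make that end slower to bond. So C8-C6 should stand at a typical partial-bond length at the transition state, and O3-C2 should stay much farther out. The forecaster pictured the pyridyl group on C4 adding some resistance at that inner carbon. It reasoned that an alkyne would be a poorer partner than an alkene, with a stiffer new pi system. The forecaster concluded that both points would push the barrier up. It argued that forming the product ring would make the step strongly downhill. Such a step should have its transition state before the midpoint, and the forecaster concluded that it would be early, with O3-C2 hardly begun.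

Now the calculation. The saddle point has a single imaginary frequency of 398i cm-1, and the path has a single stage.

Start with the bond to the ketene carbon. The optimised structure has C8-C6 measuring 1.96 Å at the transition state. The forecast of 2.05 Å for C8-C6 was 0.09 Å too long, which counts as a hit. Now the oxygen side, where the saddle point has O3-C2 measuring 2.38 Å. The forecast of 2.55 Å for O3-C2 was 0.17 Å too long. For scale, compare O3-C2 measuring 1.36 Å at the product end of the path and C8-C6 measuring 1.46 Å.

How far have the bonds come? Charges are IAO charges and bond orders are Wiberg bond orders in the IAO basis, at B3LYP-D3(BJ)/def2-SVP. The two new bonds stand at a bond order of 0.40 for C8-C6 at the transition state and a bond order of 0.09 for O3-C2. The bonds inside partner A's chain show a bond order of 1.15 for C5-C4, a bond order of 1.66 for O3-C5 and a bond order of 1.37 for C4-C8. The ketene end shows a bond order of 1.91 for C8-O10, and the alkyne has a bond order of 2.44 for C2-C6. In terms of progress, C8-C6 stands at 37% of its change in bond order, and O3-C2 stands at 9% of its change in bond order. The two forming bonds have made 23% of their change in bond order on average. The blind forecast that the transition state would be early holds: the transition state is early.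

On the sequence along the path, along the path O3-C2 lags behind C8-C6. The imaginary mode adds its own view: of the stretching of the two forming bonds in the imaginary mode, C8-C6 makes up 85%, and of the stretching of the two forming bonds in the imaginary mode, O3-C2 makes up 15%.

What about the charges on the two atoms that meet at the oxygen end? The alkyne carbon carries -0.01 e on C2 at the reactant end of the path and then 0.15 e on C2 at the transition state. Its oxygen partner carries -0.45 e on O3 at the reactant end of the path and then -0.47 e on O3 at the transition state. For the frontier orbitals, the gap from the HOMO of partner B to the LUMO of partner A at B3LYP-D3(BJ)/def2-SVP, 5.3 eV, is smaller than the gap from the HOMO of partner A to the LUMO of partner B at B3LYP-D3(BJ)/def2-SVP, 8.3 eV.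

Energies next. The level is ωB97M-V/def2-TZVP//B3LYP-D3(BJ)/def2-SVP in the gas phase and the energies are given in enthalpy, unless something else is named; a barrier is counted from the separated molecules. The overall step comes to a -56.2 kcal/mol reaction energy in enthalpy between the separate, relaxed molecules of the two sides at ωB97M-V/def2-TZVP//B3LYP-D3(BJ)/def2-SVP in the gas phase.

What does it cost to reach the saddle point? Split into partners, the 22.8 kcal/mol of electronic energy to distort partner A, the 7.6 kcal/mol of electronic energy to distort partner B and the electronic interaction energy of -16.2 kcal/mol between them add up to the barrier of 14.2 kcal/mol in electronic energy above the separated molecules at B3LYP-D3(BJ)/def2-SVP in the gas phase. The electronic distortion energy of partner A at B3LYP-D3(BJ)/def2-SVP in the gas phase, 22.8 kcal/mol, is larger than that of partner B, 7.6 kcal/mol.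

Two continuum checks belong here. Going from the gas phase to the SMD (solvation model based on density) continuum model of acetonitrile at B3LYP-D3(BJ)/def2-SVP, in electronic energy, raises the barrier, counted from the separated molecules, by 1.7 kcal/mol. Going from the gas phase to the SMD (solvation model based on density) continuum model of toluene at B3LYP-D3(BJ)/def2-SVP, in electronic energy, moves the barrier, counted from the separated molecules, by 0.9 kcal/mol, which counts as about the same.

Last, the climb itself across the functionals: with the saddle point and the minima on both sides kept as optimised at B3LYP-D3(BJ)/def2-SVP, the barrier in enthalpy above the separated molecules in the gas phase comes to 14.4 kcal/mol at B3LYP-D3(BJ)/def2-SVP, 17.3 kcal/mol at M06-2X/6-31G(d), 21.1 kcal/mol at M06-2X/def2-TZVP, 18.1 kcal/mol at ωB97X-D/def2-SVP and 20.1 kcal/mol at ωB97M-V/def2-TZVP. The blind forecast of 24.0 kcal/mol for the barrier in enthalpy above the separated molecules at ωB97M-V/def2-TZVP//B3LYP-D3(BJ)/def2-SVP in the gas phase was 3.9 kcal/mol too high.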